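What can be read off the drawing alone? The reactant `[H]/[N:9]=[CH:7]/[N:5](C)[CH:6]=[O:8]` carries a formyl group on N5: C6 bears H6 and the oxygen O8. N5 also carries a methyl group and is joined to C7, and C7 is doubly bonded to N9, an imine nitrogen with one hydrogen of its own. The products are `[O+:8]#[C-:6]` and `C/[N:5]=[CH:7]/[NH2:9]`. Reading one side against the other, C6-H6 breaks, N5-C6 breaks, and N9-H6 forms. In the drawn amidine the double bond changes place: C7-N9 drops to a single bond and N5-C7 rises to a double bond, while in the carbon monoxide C6-O8 rises to a triple bond. At the transition state five of the named atoms, H6, C6, N5, C7 and N9, make up a ring, and O8 stands outside it.

What would one expect without any number? The forecaster reasoned that N5-C6 is an amide bond that should resist cleavage. It thought the formyl carbon a poor place from which to give up a hydrogen, and so it expected a costly step. The forecaster judged that the loss of amide conjugation would leave the reaction uphill, so that the transition state should sit toward the product side. The forecaster pictured N9 as basic enough to draw H6 across while N5-C6 would still be largely intact. Only then, it reasoned, should negative character at C6 expel N5. The forecaster concluded that the path would have a stage of hydrogen motion and then a stage of carbon-nitrogen rupture.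

Before any of this can be tested, two conventions have to be known. On the energies: barriers are counted from the minimum at the reactant end of the path; unless something else is named they are given in electronic energy, in the gas phase, at B3LYP-D3(BJ)/def2-SVP. On the bonds: the bond orders are of Wiberg's kind, in the IAO basis.

Where do the three sigma bonds stand at the reactant end of the stretch? Looking at the gap between H6 and N9 and at the two bonds on C6, at 1% of the stretch of the path in which the bonds change the electronic energy at B3LYP-D3(BJ)/def2-SVP in the gas phase is 10.6 kcal/mol above the minimum at the reactant end of the path, with N9-H6 at 1.91 Å (bond order 0.04), C6-H6 at 1.11 Å (0.86), N5-C6 at 1.48 Å (1.02).

How high is the top? The path passes over a barrier of 42.1 kcal/mol in electronic energy above the minimum at the reactant end of the path at B3LYP-D3(BJ)/def2-SVP in the gas phase. A second functional on the same geometry yields a barrier of 43.3 kcal/mol in electronic energy above the minimum at the reactant end of the path at ωB97M-V/def2-TZVP//B3LYP-D3(BJ)/def2-SVP in the gas phase. As to the height, the blind forecast of 44.0 kcal/mol for the barrier in electronic energy above the minimum at the reactant end of the path at B3LYP-D3(BJ)/def2-SVP in the gas phase was 1.9 kcal/mol too high, which counts as a hit.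

Where on the path is that top? The transition state lies at 26% of the stretch of the path in which the bonds change. On its position, the blind forecast that the transition state would be late does not hold: judged by how far the bond changes have come, the transition state is central.

Does the hydrogen leave C6 and arrive at N9 in one motion? For the two bonds to H6, along the path C6-H6 and N9-H6 change together. What of the hydrogen's arrival set against the carbon-nitrogen bond? The blind forecast that N9-H6 would change before N5-C6 along the path has the numbers leaning its way: the product-side bond orders below put N9-H6 ahead, though it does not lead by enough on every measure for a firm call.

How many stages does the path have? The forecast that the path would run in two stages does not hold: the path has a single stage.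

What remains to be looked at is the product side, where the question is how much still ties C6 to N5 once the former H6 sits on N9: at 77% of the stretch of the path in which the bonds change the electronic energy at B3LYP-D3(BJ)/def2-SVP in the gas phase is 24.3 kcal/mol above the minimum at the reactant end of the path, with N9-H6 at 1.02 Å (bond order 0.85), C6-H6 at 2.15 Å (0.05), N5-C6 at 2.12 Å (0.28).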